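`C/[CH:4]=[CH:5]/[CH2:9][B-:6](F)(F)[N+:3](C(F)F)=[CH2:2]`

A: Begin with the ring of six atoms, C2, N3, B6, C9, C5 and C4, in `C/[CH:4]=[CH:5]/[CH2:9][B-:6](F)(F)[N+:3](C(F)F)=[CH2:2]>>C[C@@H:4]([CH2:2][N:3](C(F)F)[B:6](F)F)[CH:5]=[CH2:9]`.

B: What kind of step is that?

A: As drawn, from left to right, this step is a transfer of the allyl group from boron to the imine carbon within the adduct of an allylborane with an imine, over a ring of six, giving an aminoborane.

B: Which bonds have to change around the ring?

A: C4-C2 forms and C9-B6 breaks. The drawing also has C5-C9 rising to a double bond, while C4-C5 and N3-C2 each drop to a single bond.

B: What sits on the reacting atoms?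

A: C4 carries a methyl group, N3 a difluoromethyl group and B6 two fluorines. C2 is a methylene end. N3 bears a formal plus charge and B6 a formal minus charge.

B: What shape does the ring take at the saddle point, and how long are the two key bonds there?

A: The ring of six is a boat. The optimised structure has C4-C2 at 2.16 Å and C9-B6 at 1.79 Å at the transition state. The ends of the path have C9-B6 measuring 1.62 Å at the reactant end of the path and C4-C2 measuring 1.54 Å at the product end of the path.

B: How far has each bond come?

A: Charges are IAO charges and bond orders are Wiberg bond orders in the IAO basis, at B3LYP-D3(BJ)/def2-SVP. C4-C2 has made 39% of its change in bond order at the transition state, and C9-B6 has made 27% of its change in bond order.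

B: And the two bonds at nitrogen?

A: The saddle point has a bond order of 1.36 for N3-C2 and a bond order of 0.81 for N3-B6.

B: Where does the transition state lie between reactant and product?

A: The two forming and breaking bonds have made 33% of their change in bond order on average, and the transition state is early.

B: How does charge shift on the two carbons that join?

A: The calculation places -0.03 e on C2 at the reactant end of the path and -0.09 e on C2 at the transition state. The other carbon shows -0.15 e on C4 at the reactant end of the path and -0.13 e on C4 at the transition state.

B: How high is the pass, then?

A: The level is ωB97M-V/def2-TZVP//B3LYP-D3(BJ)/def2-SVP in the gas phase, the energies are given in electronic energy and a barrier is counted from the reactant at its lowest located minimum, unless something else is named. The computed climb comes out as an 8.2 kcal/mol barrier at ωB97M-V/def2-TZVP//B3LYP-D3(BJ)/def2-SVP in the gas phase, in electronic energy, above the reactant at its lowest located minimum.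

B: And where does the step end?

A: It ends at a reaction energy of -33.8 kcal/mol at ωB97M-V/def2-TZVP//B3LYP-D3(BJ)/def2-SVP in the gas phase, in electronic energy, between the reactant and the product, each at its lowest located minimum.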